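`COC(=O)C[C:9]#[N+:2][S-:6].c1csc([C:7]#[CH:4])c1>>COC(=O)C[c:9]1[n:2][s:6][c:7](-c2cccs2)[cH:4]1`

`COC(=O)C[C:9]#[N+:2][S-:6].c1ccc([C:7]#[CH:4])nc1>>COC(=O)C[c:9]1[n:2][s:6][c:7](-c2ccccn2)[cH:4]1`

Each of the two reactions drawn here, read from left to right, is a 1,3-dipolar cycloaddition of a nitrile sulfide to an alkyne.

Both the 2-thienyl member and the 2-pyridyl member start from one nitrile sulfide, `COC(=O)C[C:9]#[N+:2][S-:6]`. In this molecule a methylene carbon bearing the methyl ester group is bonded to C9, C9 is triply bonded to N2, which carries the positive formal charge, and N2 is bonded to S6, which carries the negative formal charge. The partner in each case is a terminal alkyne, `[CH:4]#[C:7]c1cccs1` in the 2-thienyl member and `[CH:4]#[C:7]c1ccccn1` in the 2-pyridyl member, with a hydrogen on C4 and the ring substituent on C7. The bond changes are the same in both members. C9-C4 forms between the carbon end of the nitrile sulfide and the terminal alkyne carbon. S6-C7 forms between the sulfur end and the substituted alkyne carbon. As drawn, no bond breaks. C9-N2 and C4-C7, each a triple bond in its reactant, stand as ring bonds in the product.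

The one group that is changed is the substituent on C7, an atom that gains a bond. The 2-thienyl group is a five-membered ring holding one sulfur, attached through the ring carbon next to that sulfur. The 2-pyridyl group is a six-membered ring holding one nitrogen, attached through the ring carbon next to that nitrogen.

Each product is an isothiazole, a five-membered ring. Its ring atoms are, in order, S6, N2, C9, C4 and C7. C9 carries the methylene carbon and its ester, C4 carries the hydrogen, and C7 carries the varied group, as in `COC(=O)Cc1cc(-c2cccs2)sn1` and `COC(=O)Cc1cc(-c2ccccn2)sn1`.

The barriers are given in electronic energy, in the gas phase; each structure is the one optimised at B3LYP-D3(BJ)/def2-SVP, whatever the level of its energy; at 1.0 kcal/mol or less a gap counts as too close to call; for either member a barrier is the height above the separated molecules. For the 2-thienyl member the barrier at B3LYP-D3(BJ)/def2-SVP is 4.8 kcal/mol, for the 2-pyridyl member it is 3.2 kcal/mol; between the two lies a gap of 1.6 kcal/mol, the 2-pyridyl member being the lower. At ωB97M-V/def2-TZVP the calculation gives 10.4 kcal/mol for the 2-thienyl member and 9.2 kcal/mol for the 2-pyridyl member; the gap is 1.2 kcal/mol, and the lower barrier is the 2-pyridyl member's. With the change of level the 2-thienyl member's barrier moves by +5.6 kcal/mol and the 2-pyridyl member's by +6.0 kcal/mol: the gap (the 2-pyridyl member's barrier less the 2-thienyl member's) goes from -1.6 kcal/mol to -1.2 kcal/mol and so moves by 0.4 kcal/mol. Over 312 counted pairs, made of 247 reactions of this class, 3.8 kcal/mol is the median size of a barrier's move and 0.3 kcal/mol that of a gap's; eight of ten gaps move by 0.7 kcal/mol or less; among the 99 pairs with a called gap at B3LYP-D3(BJ)/def2-SVP the order is the same at ωB97M-V/def2-TZVP for 84, the other way round for none and too close to call for 15; this pair is one of those counted. If a further pair of this class is in question, the gap at ωB97M-V/def2-TZVP is usually found within 0.7 kcal/mol of the gap at B3LYP-D3(BJ)/def2-SVP; a single barrier is another matter: its median move, 3.8 kcal/mol, is at least twice the gap's, 0.3 kcal/mol; how true either level is lies outside these numbers. This pair's gap moves by 0.4 kcal/mol, within the allowance of 0.7 kcal/mol; the 2-pyridyl member has the lower barrier at B3LYP-D3(BJ)/def2-SVP and at ωB97M-V/def2-TZVP alike: the order holds.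

How often such an estimate holds was counted on some computed cases of the class; for further cases it may hold less often.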